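`C[Si](C)(C)c1ccc(-[c:9]2[n:4][s:2][c:7](=O)[o:3]2)cc1`

An aryl ring hangs on C9, and opposite that attachment it carries a trimethylsilyl group. C9 itself stands in a five-membered ring between N4 and O3, and the remaining ring atoms are S2 and C7. C7 sits between S2 and O3 and carries a carbonyl oxygen outside the ring. That is the reactant, `C[Si](C)(C)c1ccc(-c2nsc(=O)o2)cc1`. The step `C[Si](C)(C)c1ccc(-[c:9]2[n:4][s:2][c:7](=O)[o:3]2)cc1>>C[Si](C)(C)c1ccc([C:9]#[N+:4][S-:2])cc1.O=[C:7]=[O:3]` takes this ring apart. Two bonds break, C9-O3 and S2-C7. Carbon dioxide, `O=[C:7]=[O:3]`, leaves with C7 and O3, and C7-O3 is drawn there as a double bond. The other product is `C[Si](C)(C)c1ccc([C:9]#[N+:4][S-:2])cc1`, with C9-N4 drawn as a triple bond, a positive formal charge on N4 and a negative one on S2.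

What has to be known before any number for this step is trusted? How high is the barrier, what is the energy between the two sides, and how far do these numbers differ from level to level? The saddle point and the minima on both sides were optimised at B3LYP-D3(BJ)/def2-SVP, in gas phase, and every other level is a single point on those geometries.

For the energies, barriers are counted from the reactant at its lowest located minimum; unless something else is named they are given in electronic energy, in the gas phase, at B3LYP-D3(BJ)/def2-SVP. Reaching the saddle point takes a barrier in electronic energy above the reactant at its lowest located minimum at B3LYP-D3(BJ)/def2-SVP in the gas phase that comes to 33.6 kcal/mol. Between the two sides of the step lies a reaction energy in electronic energy between the separate, relaxed molecules of the two sides at B3LYP-D3(BJ)/def2-SVP in the gas phase that comes to 14.4 kcal/mol.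

Now strike the dispersion term: what does B3LYP/def2-SVP give on the same geometries? The saddle point then stands at a barrier in electronic energy above the reactant at its lowest located minimum at B3LYP/def2-SVP//B3LYP-D3(BJ)/def2-SVP in the gas phase that comes to 33.7 kcal/mol. For the two sides the calculation has a reaction energy in electronic energy between the separate, relaxed molecules of the two sides at B3LYP/def2-SVP//B3LYP-D3(BJ)/def2-SVP in the gas phase that comes to 9.5 kcal/mol. And what is the dispersion term worth at the saddle point? At B3LYP-D3(BJ)/def2-SVP, in electronic energy, the D3(BJ) dispersion term moves the barrier, counted from the reactant at its lowest located minimum, by 0.2 kcal/mol, which counts as about the same.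

One level remains to be questioned: what does ωB97M-V/def2-TZVP make of these structures? For the saddle point the calculation finds a barrier in electronic energy above the reactant at its lowest located minimum at ωB97M-V/def2-TZVP//B3LYP-D3(BJ)/def2-SVP in the gas phase that comes to 41.2 kcal/mol. Across the step stands a reaction energy in electronic energy between the separate, relaxed molecules of the two sides at ωB97M-V/def2-TZVP//B3LYP-D3(BJ)/def2-SVP in the gas phase that comes to 21.7 kcal/mol. How large is the shift in the barrier? Set against B3LYP-D3(BJ)/def2-SVP, ωB97M-V/def2-TZVP//B3LYP-D3(BJ)/def2-SVP raises the barrier, counted from the reactant at its lowest located minimum, by 7.6 kcal/mol, both in electronic energy in the gas phase.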